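`CC(C)(C)[C:7](=[CH2:2])[CH-:8][N+:4](C)=[CH2:9]`

The one new bond to be made is C9-C2, in `CC(C)(C)[C:7](=[CH2:2])[CH-:8][N+:4](C)=[CH2:9]>>CC(C)(C)[C:7]1=[CH:8][N:4](C)[CH2:9][CH2:2]1`. N4-C9 drops to a single bond, C7-C2 drops to a single bond, and C8-C7 rises to a double bond. The drawing shows no bond broken outright.

The step drawn here, read from left to right, is a 1,5-electrocyclisation of a C-vinyl azomethine ylide.

On the left stands `[CH2:2]=[C:7]([CH-:8][N+:4](=[CH2:9])C)C(C)(C)C`, an open chain. The atoms that matter run C2, C7, C8, N4, C9, with a methylene end at each terminus. C7 carries the tert-butyl group and a double bond to C2. C8 bears one hydrogen and the formal negative charge, and it links C7 to N4. N4 carries a methyl group, the formal positive charge and a double bond to C9.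

On the right stands `C[N:4]1[CH:8]=[C:7](C(C)(C)C)[CH2:2][CH2:9]1`, which has no formal charge on any atom. Its ring has five members: one nitrogen and four carbons. C2 and C9 are now methylene groups bonded to each other, so the chain has closed on itself. The double bond of the ring lies between C7 and C8. The tert-butyl group on C7 and the methyl group on N4 are drawn alike on both sides.

The path comes next. The level is B3LYP-D3(BJ)/def2-SVP in the gas phase and the energies are given in electronic energy, unless something else is named; a barrier is counted from the minimum at the reactant end of the path. Bond orders are Wiberg bond orders in the IAO basis. The path runs in one stage.

The atoms to watch are C9 and C2, the two ends of the new bond. 25% into the stretch of the path in which the bonds change, the electronic energy at B3LYP-D3(BJ)/def2-SVP in the gas phase stands at 8.6 kcal/mol above the minimum at the reactant end of the path; C9-C2 is 2.65 Å long (bond order 0.30).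

Where does the transition state lie? The transition state lies at 38% of the stretch of the path in which the bonds change.

How high does the transition state stand? The calculation finds a barrier in electronic energy above the minimum at the reactant end of the path at B3LYP-D3(BJ)/def2-SVP in the gas phase that comes to 9.9 kcal/mol. Right beside it stands a barrier in electronic energy above the minimum at the reactant end of the path at ωB97M-V/def2-TZVP//B3LYP-D3(BJ)/def2-SVP in the gas phase that comes to 9.6 kcal/mol.

How far has the bond change come at the transition state? Judged by how far the bond change has come at the transition state, 31% (under 40% early, over 60% late), the transition state is early; the per cent of the stretch says where it lies on the way, which is another measure.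

Where on the path does C9-C2 reach the middle of its change? C9-C2 reaches half of its change at 52% of the stretch of the path in which the bonds change.

The bond to look at here is C9-C2. 98% into the stretch of the path in which the bonds change, the electronic energy at B3LYP-D3(BJ)/def2-SVP in the gas phase stands at 26.8 kcal/mol below the minimum at the reactant end of the path; C9-C2 is 1.72 Å long (bond order 0.96). The point at 98% of that stretch is not the path's end: its energy stands 15.0 kcal/mol above the minimum at the product end of the path. The step comes out with a reaction energy in electronic energy between the minima at the two ends of the path at B3LYP-D3(BJ)/def2-SVP in the gas phase that comes to -41.8 kcal/mol.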